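`c1ccc([C:9]#[N+:7][CH2-:8])cc1.CCOC[C:2]#[CH:1]>>CCOC[C:2]1=[CH:1][C:9](c2ccccc2)=[N:7][CH2:8]1`

`[CH:9]#[N+:7][CH2-:8].CCOC[C:2]#[CH:1]>>CCOC[C:2]1=[CH:1][CH:9]=[N:7][CH2:8]1`

One class holds both reactions shown: taken from left to right as drawn, either one is a 1,3-dipolar cycloaddition of a nitrile ylide to an alkyne.

Both reactions start from the same alkyne, the second molecule on each left-hand side: C1-C2 is its terminal triple bond, with a hydrogen atom on C1 and an ethoxymethyl chain on C2. The other molecule on each left-hand side is a nitrile ylide, a chain of three atoms, C9, N7 and C8, with a formal positive charge on N7 and a formal negative charge on C8, the methylene end. The right-hand side of each reaction is a single neutral molecule with a five-membered ring. Its ring atoms are C1, C2, C8, N7 and C9. Two bonds are new there: C9-C1 and C8-C2, which join the two ends of the ylide to the two ends of the alkyne. The C1-C2 triple bond of the left-hand side is a double bond on the right-hand side, and the carbon-nitrogen triple bond of the ylide is a carbon-nitrogen double bond. The two formal charges are gone. The phenyl member and the hydrogen member differ in one group, the one on C9: a phenyl ring in the phenyl member, a hydrogen atom in the hydrogen member. On the left-hand side that group sits on the ylide carbon at the end opposite C8; on the right-hand side it sits on the ring carbon between N7 and C1. On both sides it is attached directly to C9, an atom whose bonds change, the atom at which C9-C1 forms.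

For both members the reaction energy is taken between the separate, relaxed molecules of the two sides, right-hand side less left-hand side; the reaction energies compared are electronic ones, for the gas phase; the same structures, those optimised at B3LYP-D3(BJ)/def2-SVP, are used at both levels; two reaction energies within 1.0 kcal/mol of each other are too close to call; otherwise the more negative one is named as the lower.

At M06-2X/def2-TZVP, -93.2 kcal/mol is computed as the reaction energy of the phenyl member, -92.4 kcal/mol as that of the hydrogen member: a difference of 0.8 kcal/mol, too close to call.

The phenyl member's reaction energy at ωB97M-V/def2-TZVP amounts to -98.0 kcal/mol, the hydrogen member's to -96.7 kcal/mol; the phenyl member's reaction energy is the lower of the two, by 1.3 kcal/mol.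

The difference, the hydrogen member's reaction energy less the phenyl member's, is what a formal exchange would cost or give: the hydrogen member's reaction forwards together with the phenyl member's backwards.

Between M06-2X/def2-TZVP and ωB97M-V/def2-TZVP the shifts in reaction energy are -4.8 kcal/mol for the phenyl member, -4.3 kcal/mol for the hydrogen member; the difference reads +0.8 kcal/mol at M06-2X/def2-TZVP and +1.3 kcal/mol at ωB97M-V/def2-TZVP and so changes by 0.5 kcal/mol.

For 175 counted pairs from 187 reactions of the class, the median sizes are 4.8 kcal/mol for the shift of a reaction energy and 0.3 kcal/mol for the change of a difference; in eight pairs out of ten the change stays at 0.5 kcal/mol or less; for the 96 pairs that can be ranked at M06-2X/def2-TZVP, the ranking at ωB97M-V/def2-TZVP is the same in 85, reversed in none and too close to call in 11; the pairs counted for the class include this pair.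

If a further pair from the class is to be judged, no correction is applied: the difference at M06-2X/def2-TZVP is taken over at ωB97M-V/def2-TZVP, and eight times out of ten that misses by 0.5 kcal/mol or less; the ranking is kept in 85 of 96 ranked pairs; single reaction energies are shifted at least twice as much, 4.8 kcal/mol against 0.3 kcal/mol in the median; what is measured is the change of level, not the error of either level.

Carried over unchanged, this pair's difference would be off by 0.5 kcal/mol, within the 0.5 kcal/mol allowed; and a ranking is possible at ωB97M-V/def2-TZVP (the phenyl member lower) but not at M06-2X/def2-TZVP.

How often such an estimate holds was counted on some computed cases of the class; for further cases it may hold less often.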